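The forecaster pictured a cyclic shift of three electron pairs in a ring of six atoms, with dihydrogen expelled and nothing ionic involved. The reactant is `[H]/N=C1\OC[C@@]12CN2`, with labels `C1O/[C:3](=[N:6]\[H])[C@:4]12C[NH:7]2`. As drawn, H6 sits on the imine nitrogen N6, N6 is doubly bonded to C3, C3 is singly bonded to the spiro carbon C4, and C4 belongs to a three-membered ring with N7, which carries H7. The drawn products are `[H][H]` and `[N:6]#[C:3]OC[C:4]1=[N:7]C1`. Between the two drawings H6-H7 forms, while N7-H7 breaks, C3-C4 breaks and N6-H6 breaks. C4-N7 rises to a double bond, and the bond between N6 and C3 is drawn triple in the product.

On the cost, the forecaster reasoned that cleaving a carbon-carbon single bond between two ring atoms would be expensive. It reasoned that the strong triple bond of the cyanate group would repay only part of this expense. The forecaster thought that the three-membered ring would stay closed and take up a double bond, which should make the transition state demanding. It also argued that two hydrogens on distant nitrogen atoms would have to come into bonding contact while both of their bonds to nitrogen were stretched. From these points the forecaster concluded that the barrier should be high.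

On the geometry, the forecaster expected the bond between the two hydrogens to be advanced at the transition state but incomplete. It expected the bond from N7 to H7 to be stretched there. The forecaster judged that bond making and bond breaking would be roughly balanced, so it expected a central transition state.

The saddle point and the energies at B97-D3/def2-mSVP are those of the data set of Grambow, Pattanaik and Green: electronic energies in the gas phase, each side as the set optimised it, the molecules of a side together as one complex. The set checked that the motion of the imaginary mode fits the bonds that change and reports no path followed down from the saddle point. Bond orders (Wiberg, IAO basis) and IAO charges are ours, at B3LYP-D3(BJ)/def2-SVP on the set's geometries, as is any energy named at that level.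

The geometry of the saddle point comes next. The calculation gives 0.83 Å for H6-H7 and 1.64 Å for N7-H7 and 1.77 Å for C3-C4 and 1.71 Å for N6-H6 at the transition state. For reference, the calculation places N7-H7 at 1.03 Å in the reactant and N6-H6 at 1.03 Å, with C3-C4 at 1.49 Å. The new bond can be set beside its final value: the calculation gives H6-H7 at 0.75 Å in the products' complex.

The bond orders describe the same picture in shares of change. For the two bonds from nitrogen to hydrogen: N6-H6 has made 75% of its change in bond order at the transition state, and N7-H7 has made 73% of its change in bond order. For the new bond, H6-H7 has made 67% of its change in bond order. For the carbon-carbon bond, C3-C4 has made 46% of its change in bond order. On the relation between these bonds: at the transition state, N6-H6 is further along than C3-C4, and at the transition state, H6-H7 is further along than C3-C4. Over the whole set, the four forming and breaking bonds have made 65% of their change in bond order on average at the transition state. The calculation also gives a synchronicity of 0.90 at the transition state.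

The charges on the two hydrogens can be read in both pictures. The calculation gives H7 with a charge of 0.25 e in the reactant and H6 with a charge of 0.25 e. At the saddle point it gives H7 with a charge of 0.03 e at the transition state and H6 with a charge of 0.05 e.

Now the energies. The calculation gives an 81.0 kcal/mol barrier above the reactant. For the step as a whole it gives a reaction energy that comes to 41.8 kcal/mol. For the way back it gives a reverse barrier of 39.2 kcal/mol above the products' complex.

The verdicts are taken item by item. On the height of the barrier: the blind forecast of 52.0 kcal/mol for the barrier came out 29.0 kcal/mol too low. On the new bond: the blind forecast of 1.02 Å for H6-H7 at the transition state came out 0.19 Å too long. On the bond from the ring nitrogen to its hydrogen: the forecast of 1.35 Å for N7-H7 came out 0.29 Å too short. On the position of the saddle point: the blind forecast that the transition state would be central does not hold: the saddle point is late.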